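`C/[N:5]=[N+:8](\C)[N-:6]C(=O)C(F)(F)F.COC[C:3]#[CH:1]`

Notes to self, one ring-forming step. One partner has a chain of three nitrogens: N5 carries a methyl group, the middle nitrogen N8 carries a second methyl group, and N6 carries a trifluoroacetyl group, bonded through its carbonyl carbon. The other partner is an alkyne: C1 is the terminal carbon with its hydrogen, and C3 carries a methoxymethyl group. The reaction as drawn: `C/[N:5]=[N+:8](\C)[N-:6]C(=O)C(F)(F)F.COC[C:3]#[CH:1]>>COC[C:3]1=[CH:1][N:5](C)[N:8](C)[N:6]1C(=O)C(F)(F)F`. In the drawn chain, N5 is double-bonded to N8, N8 has the formal plus charge, N6 has the formal minus charge, and N8-N6 is a single bond. The two ends of the chain are N5 and N6, and the two alkyne carbons are C1 and C3. The product shows which end meets which carbon: N5 is bonded to C1, and N6 is bonded to C3. So the nitrogen with the methyl group meets the terminal carbon, while the nitrogen with the trifluoroacetyl group meets the carbon with the methoxymethyl group. Two bonds form, N5-C1 and N6-C3, in the same step. N5-N8 drops to a single bond, and C1-C3 is drawn triple in the alkyne and double in the product. Nothing leaves: C1 keeps its hydrogen, and every atom of both partners is still there in the product. The product has a five-membered ring of C3, C1, N5, N8 and N6, with all three nitrogens drawn neutral and the trifluoroacetyl group outside the ring on N6. At the saddle point the reacting atoms form a ring of five atoms.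

Each number in a solvent rests on single points at the gas-phase geometries, in electronic energy at B3LYP-D3(BJ)/def2-SVP, and is set against the gas phase; the barrier is counted from the complex of the two partners; up to 0.5 kcal/mol counts as about the same. The calculation gives this step a barrier of 11.6 kcal/mol in the gas phase. In the conductor-like model acetonitrile raises the barrier by 2.1 kcal/mol and toluene raises it by 1.1 kcal/mol. In SMD acetonitrile raises the barrier by 2.1 kcal/mol and toluene raises it by 0.7 kcal/mol. For each solvent the two continuum models, the conductor-like one and SMD, give barriers within 0.5 kcal/mol of each other. By charge is meant the IAO charge. The labelled atoms are the three chain nitrogens N5, N8 and N6 and the two alkyne carbons C1 and C3; at them N5-C1 and N6-C3 form, N5-N8 drops to a single bond, and C1-C3 goes from the triple bond of the alkyne to the double bond of the ring. The labelled atoms bear 0.28 e less charge, whatever its sign, at the transition state than at the reactant end of the path. Of every 100 steps computed alike whose labelled atoms bear over 0.10 e less charge, signs aside, at the transition state, acetonitrile in the conductor-like model lowers the barrier in 31, leaves it about the same in 35 and raises it in 34: this step is one of the 34 with the higher barrier; in SMD acetonitrile raises this step's barrier.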